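The forecaster could see the structures of the step and which two bonds change. It had no number of the calculation. The reaction as drawn is `n1(c(c2c(c([c:4]([Cl:8])nc2n1)Cl)-c1ccccc1)N)-c1ccccc1.c1cc[n-:2]c1>>c1ccccc1-n1c(N)c2c(-c3ccccc3)c([c:4](nc2n1)-[n:2]1cccc1)Cl.[Cl-:8]`. What happens here is an attack of an anionic nucleophile at an aromatic carbon that carries a halogen.

What do the structures show? The pyrrolide is a five-membered ring with its formal negative charge on N2. In the substrate, C4 bears Cl8 and is bonded to a ring nitrogen. C4-N2 forms and C4-Cl8 breaks.

How high should the barrier be? The forecaster reasoned that the pyrrolide was a rather weak nucleophile because its charge was delocalised over its ring. It expected the attack to cost part of that stabilisation. The ring carbon should also lose its own conjugation. The forecaster judged the ring only moderately electrophilic. It reasoned that electrostatic binding between the two partners would raise the effective barrier.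

What should the transition state look like? The forecaster reasoned that a weak nucleophile would need the new bond largely formed there. It expected C4-N2 to be clearly longer than a finished bond. It expected C4-Cl8 to be stretched modestly as C4 became nearly tetrahedral.

Now the calculation. Behind both geometries and energies stands the neural network potential OrbMol v2. For all that comes below, the scale is gas-phase electronic energy, from the complex of both partners.

How high is the climb? For this attack on C4 the computation gives a barrier that comes to 22.6 kcal/mol. The blind forecast of 16.0 kcal/mol for the barrier was 6.6 kcal/mol too low. For the step as a whole, the computed energy is a -22.6 kcal/mol reaction energy between the two end minima, with the products still together as one complex. The barrier starts from a single arrangement and conformer of the partners, and a lower one may exist.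

Next come the two bonds, and a word on terms: GFN2-xTB supplied both the charges and the Wiberg bond orders. Where has the charge gone? Between the two partners, the pyrrolide has given up electron density at the transition state, and the substrate has taken up electron density at the transition state.

What of the new bond? The computed saddle point shows C4-N2 of length 2.06 Å at the saddle. The guess of 1.78 Å for C4-N2 lay 0.28 Å too short. The product shows C4-N2 of length 1.41 Å at the end of the path. Back at the transition state, the computation yields a C4-N2 bond order of 0.34 at the saddle.

What of the bond to chlorine? The transition state carries a C4-Cl8 bond order of 0.93. The reactant has C4-Cl8 measuring 1.75 Å at the reactant end of the path, set beside a C4-Cl8 separation of 1.77 Å in the transition structure. The guess of 2.08 Å for C4-Cl8 was 0.31 Å too long. The potential approximates ωB97M-V with def2-TZVPD. The energy of the saddle point was lowered by three tenths of a kcal/mol, to agree with DFT on like steps.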